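A: On seeing `O=C1C[N:1]=[CH:9]N1` beside `O=C1C[NH+:1]=[C-:9]N1`, the forecaster thought of a hydrogen shift between two directly bonded atoms. H9 sits on C9 in the reactant and on N1 in the product. C9-H9 breaks and N1-H9 forms, and the five-membered ring stays closed on both sides of the arrow.

B: What did it make of the rest of the ring?

A: The forecaster assumed that the carbonyl group and the methylene carbon would be spectators. The second ring nitrogen was expected only to help carry the lone pair left on C9.

B: And the saddle point, as the forecaster pictured it?

A: The forecaster pictured H9 bridging C9 and N1 in a tight three-centre arrangement. It reasoned that such a bridge would push the hydrogen off the natural axes of both atoms and would be costly. The forecaster judged that the product would lie above the reactant, so that this gap should come on top of the cost of the bridge. A large barrier was expected from these two contributions.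

B: What about the two partial bonds to H9?

A: Both were expected to be stretched to roughly similar extents. The forecaster reasoned that a product lying above the reactant should pull the saddle toward the product side, and it guessed a late transition state.

B: Then to the optimised structures. Where does H9 start and where does it finish?

A: The starting minimum has C9-H9 measuring 1.09 Å at the reactant end of the path, and the other minimum has N1-H9 measuring 1.01 Å at the product end of the path.

B: How does the saddle point look?

A: The reacting atoms N1, C9 and H9 form a ring of three atoms there, and the path has a single stage. The new bond comes out with N1-H9 measuring 1.28 Å at the transition state. The forecast of 1.28 Å for N1-H9 is exactly the calculated value and counts as a hit.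

B: And the bond being given up?

A: The same structure shows C9-H9 measuring 1.28 Å. For that distance, the forecast of 1.30 Å for C9-H9 is 0.02 Å longer than the calculated value and counts as a hit.

B: Lengths are one thing. What do the bond orders say, and how are they defined?

A: A word on definitions: bond orders are Wiberg bond orders in the IAO basis and charges are IAO charges. The analysis finds a bond order of 0.39 for N1-H9 at the transition state and a bond order of 0.49 for C9-H9. The bond between the two heavy atoms stays in place, with a bond order of 1.59 for N1-C9.

B: Does charge move along with the hydrogen?

A: H9 goes from 0.15 e on H9 at the reactant end of the path to 0.29 e on H9 at the transition state. C9 carries 0.11 e on C9 at the reactant end of the path and then -0.08 e on C9 at the transition state.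

B: How far along is each bond, counted as progress?

A: In the calculation, N1-H9 has made 43% of its change in bond order, and C9-H9 has made 47% of its change in bond order. On average the two forming and breaking bonds stand at 45% of their change in bond order. On the position of the saddle along the path, the blind forecast that the transition state would be late does not hold: the transition state is central.

B: Now the energies. On what footing are they quoted?

A: The convention comes before anything else: what follows is electronic energy at B3LYP-D3(BJ)/def2-SVP in the gas phase wherever nothing else is named, with each barrier counted from the minimum at the reactant end of the path. Between the two tautomers the calculation gives a 22.0 kcal/mol reaction energy in electronic energy between the minima at the two ends of the path at B3LYP-D3(BJ)/def2-SVP in the gas phase.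

B: How high is the climb, and what do the other functionals give on the same geometries?

A: One single-point check yields a barrier in electronic energy above the minimum at the reactant end of the path at M06-2X/def2-TZVP//B3LYP-D3(BJ)/def2-SVP in the gas phase that comes to 70.4 kcal/mol. The other yields a barrier in electronic energy above the minimum at the reactant end of the path at ωB97M-V/def2-TZVP//B3LYP-D3(BJ)/def2-SVP in the gas phase that comes to 69.2 kcal/mol. The optimisation level itself has a barrier in electronic energy above the minimum at the reactant end of the path at B3LYP-D3(BJ)/def2-SVP in the gas phase that comes to 71.1 kcal/mol. The blind forecast of 70.0 kcal/mol for the barrier in electronic energy above the minimum at the reactant end of the path at B3LYP-D3(BJ)/def2-SVP in the gas phase lies 1.1 kcal/mol under the calculated value and counts as a hit.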